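`[Au+:1]<-1(<-[P:2](C2CCCCC2)(c2ccccc2-c2c(cccc2OC)OC)C2CCCCC2)<-[C:5](C)#[C:3]1c1cc(ccc1[NH2:4])[C@@H]1OC(=O)NC1=O`

P2 and the alkyne carbons C3 and C5 sit next to Au1, and here is the step I'm working through: `[Au+:1]<-1(<-[P:2](C2CCCCC2)(c2ccccc2-c2c(cccc2OC)OC)C2CCCCC2)<-[C:5](C)#[C:3]1c1cc(ccc1[NH2:4])[C@@H]1OC(=O)NC1=O>>[Au:1](<-[P:2](c1ccccc1-c1c(OC)cccc1OC)(C1CCCCC1)C1CCCCC1)[C:3]1c2cc([C@H]3C(NC(=O)O3)=O)ccc2[NH2+:4][C:5]=1C`. The step is the attack of an ortho heteroatom on an aryl alkyne bound to gold. In the starting complex Au1 carries a dimethoxybiphenylyl dicyclohexylphosphine. On the other side of Au1, a methyl group hangs on C5 and an aryl ring hangs on C3. That ring holds the amine N4 on the ortho carbon, and further round it carries a five-membered ring with two carbonyl groups. The source of the structures and energies is a neural network potential named OrbMol v2. Now the drawing's end side: N4, C5, C3 and the two aryl carbons between them make a new five-membered ring, Au1 sits on C3, and P2 stays on Au1. As the drawing has it, C5-N4 forms, and Au1-C5 breaks.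

The drawing leaves me with some questions. How far apart are C5 and N4 at the transition state, and how far has Au1 moved off C5 by then? What happens to the contact between Au1 and C3, and to the C3-C5 link? Do the angles around Au1 and C3 change? Does P2 stay put on Au1?

Taking those in order: C5-N4 is 2.26 Å at the saddle and 1.52 Å at the end. Au1-C5 is 2.27 Å at the start, 2.75 Å at the transition state and 3.07 Å at the end. Au1-C3 passes from 2.31 Å through 2.11 Å at the transition state to 2.06 Å. C3-C5 comes to 1.26 Å at the saddle, against 1.22 Å at the start and 1.33 Å at the end. The angle Au1-C3-C5 moves from 73° through 107° in the transition structure to 128°. At the saddle point the angle P2-Au1-C3 is 175°, at the end 177°. Au1-P2 runs from 2.32 Å at the start to 2.31 Å at the transition state and to 2.32 Å at the end.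

Last question: what does the step cost, and where does it land? OrbMol v2 aims to copy ωB97M-V/def2-TZVPD; a small network trained at that level on similar steps corrected its electronic energies. The system holds a single positive charge overall, and the counterion was left out. Counting starts at the first minimum, with gas-phase electronic energy. The path crosses a saddle point 16.4 kcal/mol above the start. The barrier comes from a single initial conformer. The second minimum sits 1.2 kcal/mol below the first. Seen from the end, the path faces a return barrier of 17.6 kcal/mol. The electronic energies hold no zero-point energy. Only this step of the cycle was calculated.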